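Start with the reactant, `COC(=O)[C@@]1(SC)C[C@@H:5]2[C:2](=O)[O:3][C@H:9]1[CH:1]=[CH:4]2`. C5 carries the lactone carbonyl carbon C2, and C9 carries the ring oxygen O3. The double bond C1-C4 links the two, through C4 to C5 and through C1 to C9. On the other side, C9 is bonded to a quaternary carbon that bears an ester group and a methylthio group, and a methylene group joins that carbon to C5.

What happens to this cage? The step as drawn is `COC(=O)[C@@]1(SC)C[C@@H:5]2[C:2](=O)[O:3][C@H:9]1[CH:1]=[CH:4]2>>O=[C:2]=[O:3].COC(=O)[C@@]1(SC)C[CH:5]=[CH:4][CH:1]=[CH:9]1`. C5-C2 breaks and C9-O3 breaks. C5-C4 rises to a double bond and C1-C9 rises to a double bond, while C4-C1 drops to a single bond. O3-C2 rises to a double bond, so C2 and O3 leave as carbon dioxide. The six-membered carbon ring stays, with two double bonds. As drawn, from left to right, this step is a retro-Diels-Alder loss of carbon dioxide from the bicyclic adduct of a 2-pyrone and an alkene.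

What might one forecast from these structures? The forecaster reasoned that the ester group on the carbon next to C9 should slightly loosen the C9-O3 bond. It expected a barrier a little smaller than in the unsubstituted lactone. The forecaster reasoned that stable linear carbon dioxide and the conjugation gained in the diene should outweigh the loss of two sigma bonds. It judged that the step should run clearly downhill in electronic energy, but that the trade of two strong sigma bonds for pi bonds would limit the drop.

How high is the barrier? Barriers are counted from the reactant at its lowest located minimum; unless something else is named they are given in electronic energy, in the gas phase, at ωB97M-V/def2-TZVP//B3LYP-D3(BJ)/def2-SVP. Reaching the saddle point takes a 42.6 kcal/mol barrier in electronic energy above the reactant at its lowest located minimum at ωB97M-V/def2-TZVP//B3LYP-D3(BJ)/def2-SVP in the gas phase. The blind forecast of 31.0 kcal/mol for the barrier in electronic energy above the reactant at its lowest located minimum at ωB97M-V/def2-TZVP//B3LYP-D3(BJ)/def2-SVP in the gas phase was 11.6 kcal/mol too low.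

What becomes of that figure in the other kinds of energy? With the zero-point term there remains a 39.8 kcal/mol barrier in electronic energy with zero-point energy above the reactant at its lowest located minimum at ωB97M-V/def2-TZVP//B3LYP-D3(BJ)/def2-SVP in the gas phase. The enthalpy brings a 40.3 kcal/mol barrier in enthalpy above the reactant at its lowest located minimum at ωB97M-V/def2-TZVP//B3LYP-D3(BJ)/def2-SVP in the gas phase. The free energy of activation is the difference in free energy between the saddle point and the reactant, the quantity that enters the rate of a step. For this step the calculation arrives at a 38.9 kcal/mol barrier in free energy (harmonic, 1 atm) above the reactant at its lowest located minimum at ωB97M-V/def2-TZVP//B3LYP-D3(BJ)/def2-SVP in the gas phase. Going from electronic energy to free energy (harmonic, 1 atm) at B3LYP-D3(BJ)/def2-SVP in the gas phase lowers the barrier, counted from the reactant at its lowest located minimum, by 3.7 kcal/mol. The treatment of the low modes brings a 39.2 kcal/mol barrier in free energy (low modes after Grimme, 1 atm) above the reactant at its lowest located minimum at ωB97M-V/def2-TZVP//B3LYP-D3(BJ)/def2-SVP in the gas phase. A change of standard state gives a 38.9 kcal/mol barrier in free energy (harmonic, 1 M) above the reactant at its lowest located minimum at ωB97M-V/def2-TZVP//B3LYP-D3(BJ)/def2-SVP in the gas phase and a 39.2 kcal/mol barrier in free energy (low modes after Grimme, 1 M) above the reactant at its lowest located minimum at ωB97M-V/def2-TZVP//B3LYP-D3(BJ)/def2-SVP in the gas phase.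

From where is the climb counted? Everything so far starts at the reactant at its lowest located minimum. The minimum at the reactant end of the path is a starting point of its own, and from there the count comes to a 41.9 kcal/mol barrier in electronic energy above the minimum at the reactant end of the path at ωB97M-V/def2-TZVP//B3LYP-D3(BJ)/def2-SVP in the gas phase.

Where does the step lead? The step has a reaction energy in electronic energy between the minima at the two ends of the path at ωB97M-V/def2-TZVP//B3LYP-D3(BJ)/def2-SVP in the gas phase that comes to -6.2 kcal/mol. The step shows a reaction energy in electronic energy between the minima at the two ends of the path at B3LYP-D3(BJ)/def2-SVP in the gas phase that comes to -9.5 kcal/mol. The step reaches a reaction energy in electronic energy between the separate, relaxed molecules of the two sides at ωB97M-V/def2-TZVP//B3LYP-D3(BJ)/def2-SVP in the gas phase that comes to -2.5 kcal/mol. The blind forecast of -14.0 kcal/mol for the reaction energy in electronic energy between the separate, relaxed molecules of the two sides at ωB97M-V/def2-TZVP//B3LYP-D3(BJ)/def2-SVP in the gas phase was 11.5 kcal/mol too low.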